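In `F[C:5]1=[CH:7][CH2:1][N:9]=[N:3][C@H:6]1c1ccccc1>>F/[C:5]([CH:7]=[CH2:1])=[CH:6]\c1ccccc1.[N:9]#[N:3]` the bonds to be made and broken can be counted straight from the labels. C1-N9 breaks and C6-N3 breaks. Nothing has to be made between atoms that start unbonded: each remaining change falls on a pair of atoms already joined, and only its order differs between the two sides.

Which ring do these two bonds hold shut? Reading `F[C:5]1=[CH:7][CH2:1][N:9]=[N:3][C@H:6]1c1ccccc1` around the ring gives C5, C7, C1, N9, N3, C6 and back to C5, a six-membered ring with two nitrogen atoms side by side. C5 carries the fluorine and a double bond to C7, C1 is a methylene carbon, and C6 carries one hydrogen and the phenyl group and is the stereocentre. The two breaking bonds are the links from the ring nitrogens to carbon, so cutting them divides the ring into a two-atom fragment and a four-atom fragment.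

What becomes of the two-atom fragment? N3 and N9 start joined by a double bond, and each loses its bond to carbon. N3-N9 rises to a triple bond, and the fragment departs as `N#N`.

And the four-atom fragment? Its chain runs C6, C5, C7, C1, with its one double bond between the two inner atoms. C7-C5 drops to a single bond, C5-C6 rises to a double bond and C1-C7 rises to a double bond, which gives the diene `C=C/C(F)=C/c1ccccc1`.

Does anything else change? The fluorine remains on C5 and the phenyl group on C6, and no hydrogen moves: C1 keeps two, C7 one and C6 one. C6 ceases to be a stereocentre and becomes an alkene carbon, and the product is drawn with the phenyl group and the fluorine cis across C5-C6.

How high is the pass between the ring and the two products?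

Each number in a solvent rests on single points at the gas-phase geometries, in electronic energy at B3LYP-D3(BJ)/def2-SVP, and is set against the gas phase; the barrier is counted from the minimum at the reactant end of the path; up to 0.5 kcal/mol counts as about the same. For this step the calculation finds a barrier of 5.7 kcal/mol in the gas phase.

Acetonitrile raises the barrier by 1.1 kcal/mol in the conductor-like model and raises it by 1.7 kcal/mol in SMD. Toluene raises the barrier by 0.7 kcal/mol in the conductor-like model and raises it by 1.0 kcal/mol in SMD. Between the two solvents in the conductor-like model the barrier differs by 0.4 kcal/mol, which counts as about the same.

By charge is meant the IAO charge. The labelled atoms are the six ring atoms of the reactant as drawn, C1, C5, C6, C7, N3 and N9: C1-N9 and C6-N3 break, C1-C7 and C5-C6 each rise to a double bond, C7-C5 drops to a single bond and N3-N9 rises to a triple bond. At the transition state the labelled atoms bear about as much charge, signs aside, as at the reactant end of the path. In every 100 steps computed alike whose labelled atoms bear about as much charge, signs aside, at the transition state, acetonitrile in the conductor-like model lowers the barrier in 51, raises it in 16 and leaves it about the same in 33: this step belongs to the 16 with the higher barrier; in SMD acetonitrile raises this step's barrier.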